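`C1C[C@H:6]2[N:4]=[N:5][C@@H:1]1[CH:9]=[N:3]2`

Look at the two bridgehead carbons and ask what each one carries. C1 bears N5, a methylene group and C9, and C9 is doubly bonded to N3. C6 bears N4, a methylene group and N3 itself. N4 and N5 are doubly bonded to each other, and the two methylene groups are joined, so three two-atom bridges span C1 and C6. You can see the whole change in one line: `C1C[C@H:6]2[N:4]=[N:5][C@@H:1]1[CH:9]=[N:3]2>>C1C[CH:6]=[N:3][CH:9]=[CH:1]1.[N:5]#[N:4]`. The step drawn here, read from left to right, is a retro-Diels-Alder loss of dinitrogen from the bicyclic adduct of an azine and an alkene. Which bonds go? C1-N5 and N4-C6 break, N4-N5 rises to a triple bond, and N4 and N5 leave as dinitrogen. In the ring that remains, C1-C9 rises to a double bond, C6-N3 rises to a double bond and N3-C9 drops to a single bond.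

What would you forecast from the structures alone? The forecaster reasoned that both breaking bonds belonged to one two-atom bridge, so the step should run in one stage with a single transition state. The forecaster argued that bond loss at C1 would be spread over the neighbouring carbon-nitrogen double bond. Bond loss at C6 was thought to gain less from the lone pair on N3. C1-N5 should therefore stretch first, and N4-C6 should follow. The forecaster expected a large driving force from the departure of dinitrogen and the gain in ring conjugation. That driving force should place the transition state early. The forecaster thought that two strong carbon-nitrogen bonds would have to weaken before the nitrogen-nitrogen bond gained its strength. It expected the stabilization at C1 to take only some of that cost off the barrier.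

Now turn to the calculation. What follows is electronic energy at B3LYP-D3(BJ)/def2-SVP in the gas phase wherever nothing else is named, with each barrier counted from the minimum at the reactant end of the path. By bond order is meant the Wiberg bond order in the IAO basis, by charge the IAO charge.

Keep your eye on C1-N5 and N4-C6. 2% into the stretch of the path in which the bonds change, the electronic energy at B3LYP-D3(BJ)/def2-SVP in the gas phase stands at 1.3 kcal/mol above the minimum at the reactant end of the path; C1-N5 is 1.59 Å long (bond order 0.87), N4-C6 is 1.56 Å long (0.88).

Where does the transition state lie? The transition state comes at 28% of the stretch of the path in which the bonds change. The blind forecast that the transition state would be early holds: judged by how far the bond changes have come at the transition state, 39% on average (under 40% early, over 60% late), the transition state is early; the per cent of the stretch says where it lies on the way, which is another measure.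

How do C1-N5 and N4-C6 stand at the transition state? C1-N5 and N4-C6 are about equally far along at the transition state. The blind forecast that C1-N5 would change before N4-C6 along the path stays open: the calculation does not settle it.

How high is the climb? The calculation gives a barrier in electronic energy above the minimum at the reactant end of the path at ωB97M-V/def2-TZVP//B3LYP-D3(BJ)/def2-SVP in the gas phase that comes to 11.4 kcal/mol. Beside it stands a barrier in electronic energy above the minimum at the reactant end of the path at B3LYP-D3(BJ)/def2-SVP in the gas phase that comes to 7.7 kcal/mol. The blind forecast of 35.0 kcal/mol for the barrier in electronic energy above the minimum at the reactant end of the path at B3LYP-D3(BJ)/def2-SVP in the gas phase came out 27.3 kcal/mol too high.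

As for the shape of the path, the blind forecast that the path would run in one stage holds: the path runs in one stage.

Past the transition state, return to C1-N5 and N4-C6. 49% into the stretch of the path in which the bonds change, the electronic energy at B3LYP-D3(BJ)/def2-SVP in the gas phase stands at 1.6 kcal/mol above the minimum at the reactant end of the path; C1-N5 is 2.07 Å long (bond order 0.29), N4-C6 is 2.00 Å long (0.31). At 49% of that stretch the path is not yet at its end: the energy there lies 34.3 kcal/mol above the minimum at the product end of the path. The whole path has a reaction energy in electronic energy between the minima at the two ends of the path at B3LYP-D3(BJ)/def2-SVP in the gas phase that comes to -32.7 kcal/mol.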